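Two bonds have to be made in `[CH:3]#[N+:2][O-:1].COC(=O)[C:5]#[C:4]C(C)(C)C>>COC(=O)[c:5]1[cH:3][n:2][o:1][c:4]1C(C)(C)C`: C3-C5 and O1-C4. None has to be broken outright.

As drawn, from left to right, this step is a 1,3-dipolar cycloaddition of a nitrile oxide to an alkyne.

What are the two molecules? The nitrile oxide `[CH:3]#[N+:2][O-:1]` is a chain of three heavy atoms: C3, N2 and O1. C3 carries one hydrogen and is joined to N2 by a triple bond. N2 bears a formal positive charge and O1 a formal negative charge, and O1 has N2 as its only bonded neighbour.

The alkyne `COC(=O)[C:5]#[C:4]C(C)(C)C` has a different group on each end of its triple bond C5-C4. C5 carries the methyl ester group, attached through the carbonyl carbon. C4 carries the tert-butyl group, attached through its quaternary carbon.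

Which end of one molecule bonds to which end of the other? C3 of the nitrile oxide bonds to C5, the alkyne carbon with the ester group. O1 bonds to C4, the alkyne carbon with the tert-butyl group.

What becomes of the bonds already present? C3-N2 and C5-C4, both drawn triple in the reactants, lose bond order and are drawn as ring bonds in the product. N2 and O1 remain bonded to each other, and their formal charges are gone.

What is new in the product? `COC(=O)[c:5]1[cH:3][n:2][o:1][c:4]1C(C)(C)C` is an isoxazole, with a five-membered ring of O1, N2, C3, C5 and C4. C3 still bears its hydrogen, C5 its ester group and C4 its tert-butyl group, and no atom has left.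

Both barriers are electronic energies in the gas phase, counted from the separated molecules, on geometries from B3LYP-D3(BJ)/def2-SVP.

The barrier of this step: 8.4 kcal/mol at B3LYP-D3(BJ)/def2-SVP; 13.2 kcal/mol at ωB97M-V/def2-TZVP; the move, +4.8 kcal/mol. Of its class 107 steps are computed alike: for them that move has a median of +4.4 kcal/mol, and eight of ten lie between +3.4 kcal/mol and +6.1 kcal/mol: this step lies inside that span. The barrier at B3LYP-D3(BJ)/def2-SVP with the class's median added came within 1.7 kcal/mol of the barrier at ωB97M-V/def2-TZVP in eight of ten or more of these steps: allow for as much on a next step of the class. For this step the sum is 12.8 kcal/mol and the barrier at ωB97M-V/def2-TZVP 13.2 kcal/mol: 0.4 kcal/mol apart, within the allowance.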